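`COC1C[N:2]([CH3:1])[CH2:9]1`

Both reacting carbons sit on one nitrogen: N2 bears the methyl carbon C1 and the ring carbon C9, and C9 stands next to the ring carbon opposite N2, which carries a methoxy group. The step as drawn is `COC1C[N:2]([CH3:1])[CH2:9]1>>CO[C@@H]1C[N+:2]([CH2-:1])=[CH:9]1.[H][H]`. A hydrogen-hydrogen bond forms, two carbon-hydrogen bonds break and a carbon-nitrogen single bond becomes a double bond: this pattern the step shares with the other members of its class, steps that start from one molecule, all from two public data sets, all recomputed alike. The sorting looks at the changing bonds and at which of them share an atom, at nothing beyond in the molecule; the members hold up to 7 non-hydrogen atoms. The reactant `COC1C[N:2]([CH3:1])[CH2:9]1` is a neutral tertiary amine with a four-membered ring made of N2 and three carbons, and its methoxy oxygen lies two bonds from C9. Of the three hydrogens on C1, H1 is the one that leaves; of the two on C9, H9 leaves. The C1-H1 bond breaks, the C9-H9 bond breaks, and the new H9-H1 bond forms in the same step, which releases dihydrogen, `[H][H]`. At the saddle point, H9, H1, C1, N2 and C9 make up a ring of five atoms. The other product, `[CH2-:1][N+:2]1=[CH:9][C@H](OC)C1`, carries a new double bond between N2 and C9: N2 bears a positive formal charge, C9 has one hydrogen, and C1 is now a methylene end with a negative formal charge. Barriers from the minimum at the reactant end of the path, in electronic energy, in the gas phase, on geometries optimised at B3LYP-D3(BJ)/def2-SVP. This step's barrier is 67.9 kcal/mol at B3LYP-D3(BJ)/def2-SVP and 74.8 kcal/mol at ωB97M-V/def2-TZVP: it moves by +6.9 kcal/mol. Over 49 steps of the class, computed alike, that change has a median of +8.4 kcal/mol; its middle eight tenths run from +6.3 kcal/mol to +10.4 kcal/mol: this step lies inside that span. The barrier at ωB97M-V/def2-TZVP of a next step computed alike is estimated by its barrier at B3LYP-D3(BJ)/def2-SVP with the class's median added, give or take 2.1 kcal/mol: in the class itself that held for eight of ten or more of the steps. This step's own barriers, 67.9 kcal/mol at B3LYP-D3(BJ)/def2-SVP and 74.8 kcal/mol at ωB97M-V/def2-TZVP, differ by 6.9 kcal/mol; the class's median added gives a sum of 76.3 kcal/mol, 1.5 kcal/mol away: within the allowance. The 49 steps counted include this step.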